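Student: When people quote "the barrier" for this ring closure, which number do they mean, and how much does that choice change it?

Tutor: Let us begin with the step as drawn: `Clc1ccccc1[N+:7]([CH-:5][CH:6]=[CH2:8])=[CH2:3]>>Clc1ccccc1[N:7]1[CH:5]=[CH:6][CH2:8][CH2:3]1`. On the left, N7 carries the positive charge and an aryl ring, with a chlorine on the ring carbon next to the one bonded to N7. N7 also holds the methylene end C3 by a double bond. Its third neighbour is C5, which carries the negative charge and is joined to the vinyl group made of C6 and C8. On going to the right, the new bond C3-C8 forms. C5-C6 rises to a double bond, N7-C3 drops to a single bond, and C6-C8 drops to a single bond. The product holds a five-membered ring and carries no formal charges.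

The step drawn here, read from left to right, is a 1,5-electrocyclisation of a C-vinyl azomethine ylide.

So what is open? How high is the saddle point on the way to that ring? How far does its number move when the kind of energy changes, and how far when the level changes? Where does the step end?

Let us fix the convention: energies are given in electronic energy at ωB97M-V/def2-TZVP//B3LYP-D3(BJ)/def2-SVP in the gas phase, unless something else is named, and a barrier is counted from the reactant at its lowest located minimum. The calculation places the step at a barrier in electronic energy above the reactant at its lowest located minimum at ωB97M-V/def2-TZVP//B3LYP-D3(BJ)/def2-SVP in the gas phase that comes to 8.7 kcal/mol.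

Now change the kind of energy, one term at a time. Zero-point energy enters with a barrier in electronic energy with zero-point energy above the reactant at its lowest located minimum at ωB97M-V/def2-TZVP//B3LYP-D3(BJ)/def2-SVP in the gas phase that comes to 8.8 kcal/mol. Enthalpy comes next, with a barrier in enthalpy above the reactant at its lowest located minimum at ωB97M-V/def2-TZVP//B3LYP-D3(BJ)/def2-SVP in the gas phase that comes to 8.1 kcal/mol. Free energy brings a barrier in free energy (harmonic, 1 atm) above the reactant at its lowest located minimum at ωB97M-V/def2-TZVP//B3LYP-D3(BJ)/def2-SVP in the gas phase that comes to 9.7 kcal/mol. Seen from the level of the geometries, going from electronic energy to free energy (harmonic, 1 atm) at B3LYP-D3(BJ)/def2-SVP in the gas phase moves the barrier, counted from the reactant at its lowest located minimum, by 1.0 kcal/mol, which counts as about the same. A different treatment of the low modes gives a barrier in free energy (low modes after Grimme, 1 atm) above the reactant at its lowest located minimum at ωB97M-V/def2-TZVP//B3LYP-D3(BJ)/def2-SVP in the gas phase that comes to 9.4 kcal/mol.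

One choice remains. The standard state of a free energy for a dissolved species is the reference concentration at which that species is counted, whereas a gas is referred to a reference pressure. With that change, the computed step has a barrier in free energy (harmonic, 1 M) above the reactant at its lowest located minimum at ωB97M-V/def2-TZVP//B3LYP-D3(BJ)/def2-SVP in the gas phase that comes to 9.7 kcal/mol. The low-mode treatment then yields a barrier in free energy (low modes after Grimme, 1 M) above the reactant at its lowest located minimum at ωB97M-V/def2-TZVP//B3LYP-D3(BJ)/def2-SVP in the gas phase that comes to 9.4 kcal/mol. Seen again from the level of the geometries, going from electronic energy to free energy (low modes after Grimme, 1 M) at B3LYP-D3(BJ)/def2-SVP in the gas phase moves the barrier, counted from the reactant at its lowest located minimum, by 0.7 kcal/mol, which counts as about the same.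

Now keep the geometries and change the level instead, staying with the bare electronic energy. On the geometries optimised at B3LYP-D3(BJ)/def2-SVP, the saddle point's and those of the minima on both sides, the barrier in electronic energy above the reactant at its lowest located minimum in the gas phase comes to 9.4 kcal/mol at B3LYP-D3(BJ)/def2-SVP, 7.7 kcal/mol at B3LYP-D3(BJ)/6-31G(d), 7.2 kcal/mol at M06-2X/6-31G(d), 9.4 kcal/mol at ωB97X-D/6-311+G(d,p) and 8.7 kcal/mol at ωB97M-V/def2-TZVP. Each of these levels can also be set against the level of the geometries themselves. Going from B3LYP-D3(BJ)/def2-SVP to B3LYP-D3(BJ)/6-31G(d)//B3LYP-D3(BJ)/def2-SVP, in electronic energy in the gas phase, lowers the barrier, counted from the reactant at its lowest located minimum, by 1.7 kcal/mol. Going from B3LYP-D3(BJ)/def2-SVP to M06-2X/6-31G(d)//B3LYP-D3(BJ)/def2-SVP, in electronic energy in the gas phase, lowers the barrier, counted from the reactant at its lowest located minimum, by 2.2 kcal/mol. Going from B3LYP-D3(BJ)/def2-SVP to ωB97X-D/6-311+G(d,p)//B3LYP-D3(BJ)/def2-SVP, in electronic energy in the gas phase, moves the barrier, counted from the reactant at its lowest located minimum, by 0.0 kcal/mol, which counts as about the same.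

That leaves the end of the path, at the ring itself. The step has a -41.4 kcal/mol reaction energy in electronic energy between the minima at the two ends of the path at B3LYP-D3(BJ)/def2-SVP in the gas phase. The closure shows a -46.9 kcal/mol reaction energy in electronic energy between the minima at the two ends of the path at ωB97M-V/def2-TZVP//B3LYP-D3(BJ)/def2-SVP in the gas phase.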